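`c1cc([C:1](COC/[CH:4]=[CH:8]/[CH:6]=[CH2:3])=[CH2:7])ccn1`

Making C3-C7 and C4-C1 is the goal in `c1cc([C:1](COC/[CH:4]=[CH:8]/[CH:6]=[CH2:3])=[CH2:7])ccn1>>c1cc([C@:1]23COC[C@@H:4]2[CH:8]=[CH:6][CH2:3][CH2:7]3)ccn1`, but which other bonds have to change?

The step drawn here, read from left to right, is an intramolecular Diels-Alder reaction.

Start with the left side. The reactant is one molecule with one ring, a pyridine, joined through the carbon opposite its nitrogen to C1. C1 is doubly bonded to C7, a methylene end. The third bond of C1 leads into a tether made of a methylene, an ether oxygen and a second methylene, and that tether ends at C4. From C4 the diene runs on: C4 is doubly bonded to C8, C8 singly to C6, and C6 doubly to C3, a second methylene end.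

Now the bonds. C3-C7 forms between the two methylene ends, and C4-C1 forms between the two carbons that carry the tether. No single bond of the drawing is broken; the other changes lie in the diene and in the bond from C1 to C7. C3-C6 drops to a single bond. C8-C4 drops to a single bond. C7-C1 drops to a single bond. C6-C8 rises to a double bond.

On the right side, the product holds two new rings beside the pyridine: a six-membered ring of carbon atoms with one double bond, and a five-membered ring of four carbons and the ether oxygen. These two rings share one bond, C4-C1. C1 carries the pyridine ring, the tether, C4 and C7, and has no hydrogen. C4 carries one hydrogen, the tether, C1 and C8. Both C1 and C4 are drawn with a set configuration.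

The comparison is of electronic energies in the gas phase; both levels are run on one set of geometries, from B3LYP-D3(BJ)/def2-SVP; by reaction energy is meant the difference between the reactant and the product, each at its lowest located minimum.

This step's reaction energy is -26.3 kcal/mol at M06-2X/def2-TZVP and -30.2 kcal/mol at ωB97M-V/def2-TZVP; the shift is -3.9 kcal/mol.

For this class (360 counted steps), the shift has its median at -3.2 kcal/mol; -4.0 kcal/mol to -2.5 kcal/mol holds eight of ten; this step is among those counted and lies inside that span.

For a further step of this class, its reaction energy at M06-2X/def2-TZVP less 3.2 kcal/mol stands for the one at ωB97M-V/def2-TZVP; 0.8 kcal/mol is the margin, that span's farthest reach from its median; it is the shift's spread that the margin measures: how near either level comes to the true value is another matter.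

This step by the rule: -26.3 kcal/mol less 3.2 kcal/mol comes to -29.5 kcal/mol, where ωB97M-V/def2-TZVP gives -30.2 kcal/mol; the two values lie 0.7 kcal/mol apart, inside the margin.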